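`c1cc([CH2:7][CH2:3][O:5][CH:1]=[O:4])ccn1`

Which bonds have to be made and broken in this step, and between which atoms?

H7-O4 forms, H7-C7 breaks and C3-O5 breaks in this reaction as drawn: `c1cc([CH2:7][CH2:3][O:5][CH:1]=[O:4])ccn1>>[OH:4][CH:1]=[O:5].c1cc([CH:7]=[CH2:3])ccn1`.

As drawn, from left to right, this step is an ester pyrolysis (syn elimination of an acid from a carboxylic or carbonic ester).

The molecule on the left is a formate ester. C1 carries one hydrogen, a double bond to O4 and a single bond to O5. O5 is bonded to C3 of a two-carbon chain, whose other carbon is C7. C7 is attached to a pyridine ring, at the ring carbon opposite the ring nitrogen, and it carries H7 and one further hydrogen. C3 carries two hydrogens.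

On the right stand two molecules. One is formic acid, built from C1, O4, O5 and H7. The other is a vinylpyridine, with C3 and C7 as its vinyl group.

H7 passes from C7 to O4. C7-C3 rises to a double bond. O5-C1 rises to a double bond, and C1-O4 drops to a single bond. O4 is the hydroxyl oxygen of the acid and O5 its carbonyl oxygen. At the transition state, C7, H7, O4, C1, O5 and C3 form a ring of six atoms.

A reaction energy is the difference between the separate, relaxed molecules of the two sides; the geometries come from B3LYP-D3(BJ)/def2-SVP and stay the same at both levels; the comparison is of electronic energies in the gas phase.

From B3LYP-D3(BJ)/def2-SVP to ωB97M-V/def2-TZVP this step's reaction energy goes from 17.7 kcal/mol to 16.2 kcal/mol; that is a shift of -1.5 kcal/mol.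

Within the class, over 220 counted steps, the median shift is -2.0 kcal/mol and eight of ten fall between -3.3 kcal/mol and -0.9 kcal/mol; among those counted, this step lies inside that span.

Given a further step of the class, its reaction energy at B3LYP-D3(BJ)/def2-SVP less 2.0 kcal/mol stands for the one at ωB97M-V/def2-TZVP, usually to within 1.3 kcal/mol, that span's farthest reach from its median; the margin tells how well the one level can stand in for the other in this class, not how accurate either is.

This step by the rule: 17.7 kcal/mol less 2.0 kcal/mol comes to 15.7 kcal/mol; the value computed at ωB97M-V/def2-TZVP is 16.2 kcal/mol, a gap of 0.5 kcal/mol, inside the margin.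

How often such an estimate holds was counted on some computed cases of the class; for further cases it may hold less often.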